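Let us start with what stands on the board, the first drawing: `FC(F)(F)c1ccc(/[CH:5]=[CH:9]/[CH2:8][SiH3:3])cc1>>FC(F)(F)c1ccc([C@@H:5]([CH:9]=[CH2:8])[SiH3:3])cc1`. We read a silyl group on C8 at one end of a three-carbon chain, and a 4-(trifluoromethyl)phenyl group on C5 at the other end. Now the second drawing: `O=[N+]([O-])/[CH:5]=[CH:9]/[CH2:8][SiH3:3]>>O=[N+]([O-])[C@H:5]([CH:9]=[CH2:8])[SiH3:3]`. The chain is the same, the silyl group again sits on C8, and C5 now carries a nitro group.

In both drawings silicon moves from one end of the chain to the other. Si3-C5 forms, Si3-C8 breaks, C8-C9 rises to a double bond, and C9-C5 drops to a single bond. The one group we have changed therefore stands directly on an atom that gains a bond, with C9 between that atom and C8.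

Several things are open. What does this swap do to the barrier? At the saddle point, where does each of the two bonds to silicon stand in each member? And where does the step end?

Before any energy, we fix the convention: unless something else is named, an energy here is an electronic energy at ωB97M-V/def2-TZVP on geometries from B3LYP-D3(BJ)/def2-SVP in the gas phase, and a barrier is counted from the reactant at its lowest located minimum. For the barrier itself, in the calculation, going from the 4-(trifluoromethyl)phenyl member to the nitro member lowers the barrier in electronic energy above the reactant at its lowest located minimum at ωB97M-V/def2-TZVP//B3LYP-D3(BJ)/def2-SVP in the gas phase by 3.3 kcal/mol, from 46.8 kcal/mol to 43.5 kcal/mol.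

Now the two saddle points. The group we changed sits on C5. The bond to ask about next is Si3-C5, and we hold it up against Si3-C8. How long is each one? In the optimised structures, Si3-C8 at the transition state of the 4-(trifluoromethyl)phenyl member, 2.43 Å, is longer than Si3-C5, 2.35 Å, and Si3-C5 at the transition state of the nitro member, 2.36 Å, is shorter than Si3-C8, 2.44 Å.

How far has each bond come? Here the bond orders are of Wiberg's kind, in the IAO basis, at B3LYP-D3(BJ)/def2-SVP. On that count, at the transition state of the 4-(trifluoromethyl)phenyl member, Si3-C5 is less advanced than Si3-C8, and at the transition state of the nitro member, Si3-C8 is further along than Si3-C5. Setting the pair side by side, the two members are about the same in the Si3-C5 distance, the Si3-C8 distance, the share of its change in bond order that Si3-C5 has made and the share of its change in bond order that Si3-C8 has made, all at the transition state.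

Where do these saddle points lie along the path? The calculation places them plainly: the transition state is central in both members.

Now the far side of the step, the two products against their reactants. Here the reaction energy in electronic energy between the separate, relaxed molecules of the two sides at ωB97M-V/def2-TZVP//B3LYP-D3(BJ)/def2-SVP in the gas phase for the nitro member, 3.3 kcal/mol, is lower than that for the 4-(trifluoromethyl)phenyl member, 4.5 kcal/mol.

For a second look at the pair of barriers, the barrier in electronic energy above the reactant at its lowest located minimum at B3LYP-D3(BJ)/def2-SVP in the gas phase for the nitro member, 44.5 kcal/mol, is lower than that for the 4-(trifluoromethyl)phenyl member, 47.5 kcal/mol.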